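`FC(F)/[CH:4]=[CH:5]/[CH2:7][SiH3:3]`

Si3-C4 and Si3-C7 are the two bonds to look for in this reaction: `FC(F)/[CH:4]=[CH:5]/[CH2:7][SiH3:3]>>FC(F)[C@@H:4]([CH:5]=[CH2:7])[SiH3:3]`. As drawn, from left to right, this step is a 1,3-silyl shift of an allylsilane.

The starting molecule is an open chain of four carbons. At one end stands the difluoromethyl carbon, which carries two fluorines and a hydrogen and has no label. Its bonds are drawn the same on both sides. That carbon is joined to C4, and C4 is double-bonded to C5, with the difluoromethyl group and C7 drawn trans across the double bond. C4 and C5 each bear one hydrogen. C7 is a methylene carbon, joined to C5 on one side and to silicon on the other. Si3 is the silicon of a silyl group, with three hydrogens on it and C7 as its one carbon neighbour. The molecule has no ring and no further substituent.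

Si3-C7 breaks. Si3-C4 forms. C5-C4 drops to a single bond. C7-C5 rises to a double bond. Every carbon-fluorine bond, every bond to hydrogen and the link from C4 to the difluoromethyl carbon are drawn the same in both structures.

What is new in the product is a vinyl group made of C5 and C7, with C7 as a methylene end that bears no silicon, and a C4 that bears four different groups: a hydrogen, the silyl group, the difluoromethyl group and the vinyl group. C4 is a stereocentre in the product, drawn as one enantiomer; the reactant has no stereocentre.

Counted from the reactant at its lowest located minimum; in this class one molecule passes through the saddle point; all at B3LYP-D3(BJ)/def2-SVP in the gas phase, the geometries and harmonic frequencies too. Zero-point energy is what a molecule's vibrations keep at absolute zero; a barrier takes in its change from starting point to saddle point. The barrier goes from 49.5 kcal/mol in electronic energy to 48.6 kcal/mol with zero-point energy: by -0.9 kcal/mol. Four in five of 145 counted reactions of the class show a correction from -1.3 kcal/mol to -0.9 kcal/mol, median -1.1 kcal/mol. Among these reactions a correction of -1.1 kcal/mol brought the electronic barrier to the one with zero-point energy, within a margin of 0.2 kcal/mol, in at least four cases in five. For this reaction the median correction gives 48.4 kcal/mol, the computed barrier 48.6 kcal/mol: a gap of 0.2 kcal/mol, inside the margin.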